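`C/[N+:3]([CH2-:1])=[CH:6]/C#N.FC(F)(F)C(F)(F)[CH:5]=[CH2:4]`

Are C6-C4 and C1-C5 the bonds that have to be made in `C/[N+:3]([CH2-:1])=[CH:6]/C#N.FC(F)(F)C(F)(F)[CH:5]=[CH2:4]>>C[N:3]1[CH2:1][C@H:5](C(F)(F)C(F)(F)F)[CH2:4][C@H:6]1C#N`, and does any pair of bonded atoms have to come apart?

As drawn, from left to right, this step is a 1,3-dipolar cycloaddition of an azomethine ylide to an alkene.

What is the first molecule on the left? `C/[N+:3]([CH2-:1])=[CH:6]/C#N` is the azomethine ylide, a chain of three atoms: C1, N3 and C6. N3 carries the formal positive charge, a methyl group, a single bond to C1 and a double bond to C6. C1 is a methylene end with the formal negative charge. C6 bears one hydrogen and the cyano group.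

What is its partner? `FC(F)(F)C(F)(F)[CH:5]=[CH2:4]` is an alkene, with a double bond between C4 and C5. C4 is a terminal methylene carbon with two hydrogens. C5 bears one hydrogen and the pentafluoroethyl group.

What stands on the right? `C[N:3]1[CH2:1][C@H:5](C(F)(F)C(F)(F)F)[CH2:4][C@H:6]1C#N` holds one saturated ring of five atoms, four of them carbon and one nitrogen, and it has no formal charges.

Which bonds are new, and which are gone? C6-C4 forms, and C1-C5 forms. C4-C5 drops to a single bond. The carbon-nitrogen double bond at C6 is a single bond on the right. No pair of atoms bonded on the left stands apart on the right.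

Where do the groups end up? In the ring, C4 stands between C5 and C6, the carbons that bear the pentafluoroethyl group and the cyano group. C1 stands between C5 and N3. C5 and C6 are each drawn as a stereocentre with a defined configuration.

Both levels are run on one set of geometries, from B3LYP-D3(BJ)/def2-SVP; the energies are electronic, in the gas phase; a reaction energy is the difference between the separate, relaxed molecules of the two sides.

From B3LYP/def2-SVP to B3LYP-D3(BJ)/def2-SVP this step's reaction energy goes from -53.1 kcal/mol to -60.3 kcal/mol: the reaction energy shifts by -7.2 kcal/mol.

Over 449 counted steps of this class, the same change of level shifts the reaction energy by -8.0 kcal/mol in the median, by -9.3 kcal/mol to -6.5 kcal/mol in eight of ten; this step, one of those counted, lies inside that span.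

Given a further step of the class, the reaction energy at B3LYP-D3(BJ)/def2-SVP is estimated as the one at B3LYP/def2-SVP less 8.0 kcal/mol; 1.5 kcal/mol is the margin, that span's farthest reach from its median; it is the shift's spread that the margin measures: how near either level comes to the true value is another matter.

Worked on this step, -53.1 kcal/mol less 8.0 kcal/mol makes -61.1 kcal/mol; at B3LYP-D3(BJ)/def2-SVP the calculation gives -60.3 kcal/mol; the two values lie 0.8 kcal/mol apart, inside the margin.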